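`CC(C)C[C:6]1([C:2](=O)[N:3]=[N+:8]=[N-:5])CC1`

The bonds to be made and broken, C6-N3 on the one side, C6-C2 and N3-N8 on the other, can be read from the labels of `CC(C)C[C:6]1([C:2](=O)[N:3]=[N+:8]=[N-:5])CC1>>CC(C)C[C:6]1([N:3]=[C:2]=O)CC1.[N:8]#[N:5]`. As drawn, from left to right, this step is a Curtius rearrangement. The reactant `CC(C)C[C:6]1([C:2](=O)[N:3]=[N+:8]=[N-:5])CC1` is an acyl azide built on a cyclopropane ring. The ring has three members: C6 and two unlabelled methylene carbons. C6 carries no hydrogen. Beyond its two ring bonds it bears an isobutyl group, attached through a methylene carbon, and the carbonyl carbon C2. C2 holds the carbonyl oxygen and N3, the azide nitrogen bonded to carbon. From N3 the azide chain runs through N8 to N5. As drawn, N3 is double-bonded to N8 and N8 is double-bonded to N5, with a formal positive charge on N8 and a formal negative charge on N5, so the molecule as a whole is uncharged. None of the labelled atoms carries a hydrogen.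

A single molecule is the whole of the reacting system, and no second partner appears on the left of the equation. C6-C2 breaks and C6-N3 forms in the same step, so C6 exchanges C2 for N3 as its bonding partner while it keeps the isobutyl group and both ring bonds. N3-N8 breaks, and N8 and N5 end as a separate molecule, `[N:8]#[N:5]`, in which N8-N5 rises to a triple bond. What is new in the other product, `CC(C)C[C:6]1([N:3]=[C:2]=O)CC1`, is an isocyanate group on the ring carbon C6: C2-N3 rises to a double bond, and C2 now bears two double bonds, one to N3 and one to oxygen. The formal charges of the azide group are absent from both products.

In this class one molecule passes through the saddle point; level, geometries and harmonic frequencies: B3LYP-D3(BJ)/def2-SVP; an ideal gas, 298.15 K, 1 atm; barriers count from the reactant at its lowest located minimum. A Gibbs free energy of activation adds to the electronic barrier the changes in zero-point energy, thermal enthalpy and, times minus the temperature, entropy. This reaction's barrier: 38.5 kcal/mol in electronic energy, 34.7 kcal/mol in free energy; the correction is -3.8 kcal/mol. The entropy term alone comes to -1.1 kcal/mol: a single molecule keeps its translation and nearly all its rotation on the way to the saddle point. 220 reactions counted for the class: a median correction of -3.6 kcal/mol, four in five between -4.9 kcal/mol and -3.1 kcal/mol; here it lies inside that range. What to try on a further reaction of the class: take off 3.6 kcal/mol, allow a margin of 1.3 kcal/mol; at least four cases in five stayed inside that. Here: 34.9 kcal/mol with the median correction, 34.7 kcal/mol by the calculation: 0.2 kcal/mol apart, inside the margin.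

How often such an estimate holds was counted on some computed cases of the class; for further cases it may hold less often.

B3LYP-D3(BJ)/def2-SVP puts this step's electronic barrier too high: on the same geometries ωB97M-V/def2-TZVP gives 30.6 kcal/mol.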